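`CC/[N:3]=[C:4](\C)[N:7](C1CC1)[C:1](C)=O>>CC[N:3](/[C:4](C)=[N:7]/C1CC1)[C:1](C)=O`

`CCC[N:7]([C:1](C)=O)/[C:4](C)=[N:3]/CC>>CCC/[N:7]=[C:4](\C)[N:3](CC)[C:1](C)=O`

The two reactions shown share their class: either one, taken from left to right as drawn, is a 1,3-shift of an acyl group between the two nitrogens of an amidine.

The cyclopropyl member and the propyl member share one set of reacting atoms: the central carbon C4 carries a methyl group and stands between N3 and N7, N3 carries an ethyl group, and an acetyl group is attached through its carbonyl carbon C1. On the left-hand side of each reaction, the acetyl group stands on N7, which also holds C4 and the varied group by single bonds, while N3 is doubly bonded to C4. On the right-hand side, the acetyl group stands on N3, next to the ethyl group, and N7 is doubly bonded to C4. The new bond is C1-N3, and C1-N7 is lost. N7-C4 rises to a double bond, and C4-N3 drops to a single bond. The one changed group is the substituent on N7: in the cyclopropyl member, a three-membered carbon ring bonded through one ring carbon; in the propyl member, an open chain of three carbons bonded through its end carbon. On both sides of each reaction, this group stands directly on N7, one of the atoms whose bonds change.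

Both reaction energies are defined alike: the difference between the reactant and the product, each at its lowest located minimum, with the left-hand side subtracted; the four numbers rest on the structures optimised at B3LYP-D3(BJ)/def2-SVP; two reaction energies within 1.0 kcal/mol of each other are too close to call; otherwise the more negative one is named as the lower; what is compared throughout is the electronic reaction energy in the gas phase. At B3LYP-D3(BJ)/def2-SVP the reaction energy of the cyclopropyl member is -3.9 kcal/mol and that of the propyl member -0.1 kcal/mol; the cyclopropyl member's reaction energy is the lower of the two, by 3.8 kcal/mol. The cyclopropyl member's reaction energy at B3LYP-D3(BJ)/def2-TZVP amounts to -3.1 kcal/mol, the propyl member's to -0.1 kcal/mol: the cyclopropyl member is lower in reaction energy by 3.0 kcal/mol. The propyl member's reaction energy less the cyclopropyl member's equals the energy of an exchange on paper, in which the propyl member's reaction runs forwards and the cyclopropyl member's backwards. As the level changes, the cyclopropyl member's reaction energy shifts by +0.8 kcal/mol, the propyl member's by 0.0 kcal/mol; the difference was +3.8 kcal/mol and becomes +3.0 kcal/mol: a change of 0.8 kcal/mol. For this class the count runs over 71 pairs, which draw on 64 reactions: this change of level shifts a reaction energy by 0.4 kcal/mol and the difference within a pair by 0.6 kcal/mol, median sizes; in eight pairs out of ten the difference changes by at most 1.0 kcal/mol; a lower member can be named at B3LYP-D3(BJ)/def2-SVP in 42 pairs: at B3LYP-D3(BJ)/def2-TZVP the same member is lower in 35, the other in none, and the call is too close in 7; that count includes this pair. On a further pair from this class, estimate the difference at B3LYP-D3(BJ)/def2-TZVP by the one at B3LYP-D3(BJ)/def2-SVP; eight times out of ten the two lie within 1.0 kcal/mol; of the 42 ranked pairs the ranking survives in 35; in this class one reaction energy alone shifts no more than a difference changes: 0.4 kcal/mol against 0.6 kcal/mol in the median; the 1.0 kcal/mol reflects how the differences scatter, not how accurate either level is. Held against that rule, this pair's difference changes by 0.8 kcal/mol, within the rule's 1.0 kcal/mol; at B3LYP-D3(BJ)/def2-SVP as at B3LYP-D3(BJ)/def2-TZVP, the lower reaction energy belongs to the cyclopropyl member.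

How often such an estimate holds was counted on some computed cases of the class; for further cases it may hold less often.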